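`FC(F)(F)[C:2]#[N+:9][O-:6].C[N:8]=[CH2:4]`

Change the group on C2 and leave everything else alone: what at the transition state moves along with the barrier?

To ask that, one has to know what happens to the atoms. The trifluoromethyl member, with labels on the reacting atoms, reads `FC(F)(F)[C:2]#[N+:9][O-:6].C[N:8]=[CH2:4]>>C[N:8]1[C:2](C(F)(F)F)=[N:9][O:6][CH2:4]1`. Two bonds form, C2-N8 and O6-C4. N8-C4 drops to a single bond, and C2-N9 is drawn as a triple bond in the reactant and as a double bond in the product. The drawn product holds a ring of five atoms: C2, N8, C4, O6 and N9. At the transition state, too, the reacting atoms form a ring of five atoms. All five members share this bond change and the same second molecule, `C=NC`.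

What, then, differs? The group on C2, the atom that takes the new bond to N8. Beside `[O-:6][N+:9]#[C:2]C(F)(F)F` stand `C=C[C:2]#[N+:9][O-:6]`, `[CH:2]#[N+:9][O-:6]`, `C[C:2]#[N+:9][O-:6]` and `[O-:6][N+:9]#[C:2]Cl`: after the trifluoromethyl member come the vinyl, hydrogen, methyl and chloro members, in that order. Sorted by the atom bound to C2, three members carry a carbon there, one a hydrogen and one a chlorine. Among the three, that carbon bears three fluorines in the trifluoromethyl group, three hydrogens in the methyl group, and a double bond in the vinyl group. In every member the group is attached directly to a reacting atom.

How high is the climb in each case? The energy scale has to be fixed before anything else: unless something else is named, an energy here is an electronic energy at ωB97M-V/def2-TZVP on geometries from B3LYP-D3(BJ)/def2-SVP in the gas phase and a barrier is counted from the separated molecules. The calculation places the five members in rising order of the barrier in electronic energy above the separated molecules at ωB97M-V/def2-TZVP//B3LYP-D3(BJ)/def2-SVP in the gas phase: the chloro member, 7.9 kcal/mol, and the trifluoromethyl member, 8.7 kcal/mol, about the same; the vinyl member, 9.8 kcal/mol; the methyl member, 11.8 kcal/mol; the hydrogen member, 13.5 kcal/mol.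

Five barriers in a row leave the structures out of account. Where on the path does the saddle point stand, and how far has each new bond come? One definition belongs here: by bond order is meant the Wiberg bond order in the IAO basis, by charge the IAO charge, at B3LYP-D3(BJ)/def2-SVP. In the computed structures, the transition state is early in all five members. Each new bond needs its own reading. Take the new bond to N8 by itself: in rising order of the length of C2-N8 at the transition state: the trifluoromethyl member, 1.97 Å; the hydrogen member, 2.01 Å, and the methyl member, 2.03 Å, and the vinyl member, 2.04 Å, about the same; the chloro member, 2.08 Å. And the second new bond, at the other side of the ring? There, in rising order of the length of O6-C4 at the transition state: the methyl member, 2.39 Å; the vinyl member, 2.45 Å; the hydrogen member, 2.51 Å, and the chloro member, 2.53 Å, about the same; the trifluoromethyl member, 2.83 Å. In the trifluoromethyl member, the two bonds can be set against each other: C2-N8 is further along than O6-C4 at the transition state of the trifluoromethyl member.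

Does the O6-C4 distance at the transition state go along with the barrier here?

Among the five members, in six of the eight pairs that differ in both, the lower barrier in electronic energy above the separated molecules at ωB97M-V/def2-TZVP//B3LYP-D3(BJ)/def2-SVP in the gas phase goes with the longer O6-C4 distance at the transition state, in the other two with the shorter; in one further pair the barrier differs though that distance does not.

Next comes the charge on C2, the atom that carries the varied group. Across the members, in rising order of the charge on C2 at the transition state: the hydrogen member, -0.10 e; the chloro member, -0.03 e, and the trifluoromethyl member, -0.02 e, about the same; the methyl member, 0.08 e, and the vinyl member, 0.08 e, about the same. Does that charge go along with the barrier?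

Among the five members, in four of the eight pairs that differ in both, the lower barrier in electronic energy above the separated molecules at ωB97M-V/def2-TZVP//B3LYP-D3(BJ)/def2-SVP in the gas phase goes with the more negative charge on C2 at the transition state, in the other four with the more positive: the two do not go one way together; in one further pair the barrier differs though that charge does not.

Now the reaction energies, member by member. The calculation gives a reaction energy for the trifluoromethyl member of -50.5 kcal/mol in electronic energy between the separate, relaxed molecules of the two sides at ωB97M-V/def2-TZVP//B3LYP-D3(BJ)/def2-SVP in the gas phase. Beside it stands a reaction energy for the vinyl member of -44.0 kcal/mol in electronic energy between the separate, relaxed molecules of the two sides at ωB97M-V/def2-TZVP//B3LYP-D3(BJ)/def2-SVP in the gas phase. Next comes a reaction energy for the hydrogen member of -45.0 kcal/mol in electronic energy between the separate, relaxed molecules of the two sides at ωB97M-V/def2-TZVP//B3LYP-D3(BJ)/def2-SVP in the gas phase. The computed structures yield a reaction energy for the methyl member of -46.0 kcal/mol in electronic energy between the separate, relaxed molecules of the two sides at ωB97M-V/def2-TZVP//B3LYP-D3(BJ)/def2-SVP in the gas phase. There remains a reaction energy for the chloro member of -55.8 kcal/mol in electronic energy between the separate, relaxed molecules of the two sides at ωB97M-V/def2-TZVP//B3LYP-D3(BJ)/def2-SVP in the gas phase.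

Does the reaction energy go along with the barrier among these members?

Among the five members, in six of the seven pairs that differ in both, the lower barrier in electronic energy above the separated molecules at ωB97M-V/def2-TZVP//B3LYP-D3(BJ)/def2-SVP in the gas phase goes with the lower reaction energy between the separate, relaxed molecules of the two sides, in the other one with the higher; in two further pairs the barrier differs though the reaction energy does not.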